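How high is the barrier of this step, and how much does the number differ from one level of theory to another?

Let us start from the drawing: `C=CC[N+:6](=[CH2:9])[O-:1].CC(=O)N[C:3](C)=[CH2:7]>>C=CC[N:6]1[CH2:9][CH2:7][C@:3](C)(NC(C)=O)[O:1]1`. In `C=CC[N+:6](=[CH2:9])[O-:1]`, N6 carries a formal positive charge and three groups: an allyl group, O1 with a formal negative charge, and the methylene end C9, joined to N6 by a double bond. In `CC(=O)N[C:3](C)=[CH2:7]`, C3 carries a methyl group and the nitrogen of an acetamide group, and its double bond runs to the methylene end C7. Two bonds form, C9-C7 and O1-C3. C9-N6 drops to a single bond, and so does C7-C3. The drawn product has a five-membered ring made of N6, C9, C7, C3 and O1.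

As drawn, from left to right, this step is a 1,3-dipolar cycloaddition of a nitrone to an alkene.

At the saddle point the reacting atoms form a ring of five atoms, and the shape is exo, with the methyl group as the reference group. The saddle point and the minima on both sides were optimised at B3LYP-D3(BJ)/def2-SVP, and every other level here is a single point on those geometries. So what does each level give for the barrier, and what for the energy of the whole step?

The level is B3LYP-D3(BJ)/def2-SVP in the gas phase, the energies are given in electronic energy and a barrier is counted from the complex of the two partners, unless something else is named. The geometry's own level gives a barrier of 15.7 kcal/mol in electronic energy above the complex of the two partners at B3LYP-D3(BJ)/def2-SVP in the gas phase. The next calculation puts a barrier of 18.5 kcal/mol in electronic energy above the complex of the two partners at M06-2X/6-31G(d)//B3LYP-D3(BJ)/def2-SVP in the gas phase in its place. Then comes a barrier of 19.7 kcal/mol in electronic energy above the complex of the two partners at ωB97X-D/6-311+G(d,p)//B3LYP-D3(BJ)/def2-SVP in the gas phase. The list of barriers closes with a barrier of 20.8 kcal/mol in electronic energy above the complex of the two partners at ωB97X-D/def2-TZVP//B3LYP-D3(BJ)/def2-SVP in the gas phase.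

Now the energy of the whole step. The geometry's own level has a reaction energy that comes to -20.1 kcal/mol in electronic energy between the minima at the two ends of the path at B3LYP-D3(BJ)/def2-SVP in the gas phase. The next single point has a reaction energy that comes to -30.7 kcal/mol in electronic energy between the minima at the two ends of the path at M06-2X/6-31G(d)//B3LYP-D3(BJ)/def2-SVP in the gas phase. Then comes a reaction energy that comes to -24.6 kcal/mol in electronic energy between the minima at the two ends of the path at ωB97X-D/6-311+G(d,p)//B3LYP-D3(BJ)/def2-SVP in the gas phase. The last single point has a reaction energy that comes to -23.6 kcal/mol in electronic energy between the minima at the two ends of the path at ωB97X-D/def2-TZVP//B3LYP-D3(BJ)/def2-SVP in the gas phase.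

How far, then, does each barrier stand from the one at the geometry's own level? Taking the levels in the same order, in electronic energy in the gas phase, the change from B3LYP-D3(BJ)/def2-SVP to M06-2X/6-31G(d)//B3LYP-D3(BJ)/def2-SVP raises the barrier, counted from the complex of the two partners, by 2.8 kcal/mol. For the next level, in electronic energy in the gas phase, the change from B3LYP-D3(BJ)/def2-SVP to ωB97X-D/6-311+G(d,p)//B3LYP-D3(BJ)/def2-SVP raises the barrier, counted from the complex of the two partners, by 4.0 kcal/mol. And for the last one, in electronic energy in the gas phase, the change from B3LYP-D3(BJ)/def2-SVP to ωB97X-D/def2-TZVP//B3LYP-D3(BJ)/def2-SVP raises the barrier, counted from the complex of the two partners, by 5.1 kcal/mol.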